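`CCC(=O)C(C)(C)[c:5]1[n:6][s:1][c:9](=O)[o:3]1>>CCC(=O)C(C)(C)[C:5]#[N+:6][S-:1].O=[C:9]=[O:3]`

`CC(C)(C(F)F)[c:5]1[n:6][s:1][c:9](=O)[o:3]1>>CC(C)(C(F)F)[C:5]#[N+:6][S-:1].O=[C:9]=[O:3]`

The two reactions shown share their class: either one, taken from left to right as drawn, is a loss of carbon dioxide from a 1,3,4-oxathiazol-2-one to a nitrile sulfide.

Both reactions start from the same five-membered ring, made up of one sulfur, one nitrogen, one oxygen and two carbons. On the left-hand side of each stands a single molecule: C5 is bonded to O3 and N6, N6 to S1, S1 to C9, and C9 to O3, with a carbonyl oxygen on C9. On the right-hand side stand two molecules: an open chain ending in C5, N6 and S1, and carbon dioxide, which holds C9 and O3. The bonds C5-O3 and S1-C9 are gone. C9-O3 rises to a double bond, and C5-N6 is a triple bond on the right-hand side. N6 carries a positive formal charge there and S1 a negative one. C5 is also bonded to a carbon bearing two methyl groups. The third group on that carbon is what changes: a propanoyl group in the propanoyl member, a difluoromethyl group in the difluoromethyl member. On both sides it sits on that carbon next to C5, one atom removed from C5, and on the right-hand side it belongs to the chain.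

A difference of 1.0 kcal/mol or less is too close to call; above that, the lower reaction energy is the more negative or less positive one; only the kind of energy changes; level and medium stay B3LYP-D3(BJ)/def2-SVP and the gas phase; neither kind of energy has structures of its own: structures and harmonic frequencies are those of B3LYP-D3(BJ)/def2-SVP; a reaction energy is, for both members, the difference between the separate, relaxed molecules of the two sides, left-hand side subtracted from right-hand side; in the free energies the temperature is 298.15 K and each molecule is an ideal gas at 1 atm; one molecule ends as two in both reactions: translation and rotation are gained at the cost of vibration, a gain of entropy that the free energy counts and the electronic energy does not.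

The propanoyl member's reaction energy in electronic energy amounts to 16.4 kcal/mol, the difluoromethyl member's to 17.1 kcal/mol: too close to call, the difference being 0.7 kcal/mol.

For the reaction energy in free energy the calculation returns 1.6 kcal/mol for the propanoyl member and 2.7 kcal/mol for the difluoromethyl member; the difference comes to 1.1 kcal/mol, and the lower value belongs to the propanoyl member.

The difluoromethyl member's reaction energy less the propanoyl member's equals the energy of an exchange on paper, in which the difluoromethyl member's reaction runs forwards and the propanoyl member's backwards.

On going from electronic energy to free energy the reaction energy of the propanoyl member shifts by -14.8 kcal/mol, the one of the difluoromethyl member by -14.4 kcal/mol; the difference reads +0.7 kcal/mol in electronic energy and +1.1 kcal/mol in free energy and so changes by 0.4 kcal/mol.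

The count for this class covers 189 pairs built from 157 reactions: by size, reaction energies shift by 14.0 kcal/mol in the median and differences change by 0.2 kcal/mol; eight in ten differences change by no more than 0.5 kcal/mol; of 50 pairs with a lower member in electronic energy, that member is still the lower in free energy in 43, the other one in none, and the call is too close in 7; this pair is one of the pairs counted for the class.

On a further pair from this class, take the difference as it stands in electronic energy and use that value in free energy: eight pairs out of ten stay within 0.5 kcal/mol; in 43 of the 50 ranked pairs the lower member stays the same; one reaction energy alone shifts by 14.0 kcal/mol in the median, at least double the 0.2 kcal/mol of a difference; agreement between the two settings is counted; the accuracy of the harmonic treatment is a separate matter.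

Carried over unchanged, this pair's difference would be off by 0.4 kcal/mol, within the 0.5 kcal/mol allowed; in electronic energy no lower member can be named, while in free energy the propanoyl member lies lower.

How often such an estimate holds was counted on some computed cases of the class; for further cases it may hold less often.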